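In `[CH:6]#[N+:3][CH2-:1].O=[N+]([O-])[C:4]1=[CH:5]CCCC1>>O=[N+]([O-])[C@@:4]12CCCC[C@@H:5]1[CH2:1][N:3]=[CH:6]2`, the nitro group stands on C4, and C4 carries no hydrogen. Its alkene neighbour C5 carries one hydrogen and is bonded to a methylene of the ring. The alkene lies in a six-membered ring. In the other molecule, N3 stands between C1, a methylene end, and C6, which carries one hydrogen.

Which atoms have to meet? C6-C4 forms and C1-C5 forms, while C4-C5 drops to a single bond and N3-C6 drops from a triple to a double bond. The product holds a five-membered ring fused to the six-membered one, with the nitro group on one of the two carbons that the rings share.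

As drawn, from left to right, this step is a 1,3-dipolar cycloaddition of a nitrile ylide to an alkene.

Where does the path come from? The saddle point and the minima on both sides were optimised at B3LYP-D3(BJ)/def2-SVP, and each other level named below is a single point on those geometries. Two questions stay open for every level: how high is the barrier, and what is the reaction energy?

The setting, unless another is named: electronic energy, B3LYP-D3(BJ)/def2-SVP, the gas phase, with a barrier measured from the separated molecules.

The geometry's own level comes first. For this step the calculation gives a 2.4 kcal/mol barrier at B3LYP-D3(BJ)/def2-SVP in the gas phase, in electronic energy, above the separated molecules. From end to end, the step comes out with a -67.3 kcal/mol reaction energy at B3LYP-D3(BJ)/def2-SVP in the gas phase, in electronic energy, between the separate, relaxed molecules of the two sides.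

What comes out of B3LYP-D3(BJ)/def2-TZVP, on those same geometries? The saddle point now carries a 4.8 kcal/mol barrier at B3LYP-D3(BJ)/def2-TZVP//B3LYP-D3(BJ)/def2-SVP in the gas phase, in electronic energy, above the separated molecules. The two ends of the step are separated by a -61.5 kcal/mol reaction energy at B3LYP-D3(BJ)/def2-TZVP//B3LYP-D3(BJ)/def2-SVP in the gas phase, in electronic energy, between the separate, relaxed molecules of the two sides. Set against B3LYP-D3(BJ)/def2-SVP, B3LYP-D3(BJ)/def2-TZVP//B3LYP-D3(BJ)/def2-SVP raises the barrier, counted from the separated molecules, by 2.4 kcal/mol; both barriers are in electronic energy in the gas phase.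

And what of B3LYP-D3(BJ)/6-31G(d)? Here the saddle point carries a 1.1 kcal/mol barrier at B3LYP-D3(BJ)/6-31G(d)//B3LYP-D3(BJ)/def2-SVP in the gas phase, in electronic energy, above the separated molecules and a 9.1 kcal/mol barrier at B3LYP-D3(BJ)/6-31G(d)//B3LYP-D3(BJ)/def2-SVP in the gas phase, in electronic energy, above the complex of the two partners. Keep basis-set superposition in mind: with a double-zeta basis, partners that sit close use each other's basis functions, so the complex and the saddle point both come out a few kcal/mol too low relative to the separated molecules. The two ends of the step stand apart by a -69.6 kcal/mol reaction energy at B3LYP-D3(BJ)/6-31G(d)//B3LYP-D3(BJ)/def2-SVP in the gas phase, in electronic energy, between the separate, relaxed molecules of the two sides. Set against B3LYP-D3(BJ)/def2-SVP, B3LYP-D3(BJ)/6-31G(d)//B3LYP-D3(BJ)/def2-SVP lowers the barrier, counted from the separated molecules, by 1.3 kcal/mol; both barriers are in electronic energy in the gas phase.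

What does B3LYP/6-31G(d) give for the same structures? The saddle point comes out with a 9.4 kcal/mol barrier at B3LYP/6-31G(d)//B3LYP-D3(BJ)/def2-SVP in the gas phase, in electronic energy, above the separated molecules. The step from end to end has a -61.1 kcal/mol reaction energy at B3LYP/6-31G(d)//B3LYP-D3(BJ)/def2-SVP in the gas phase, in electronic energy, between the separate, relaxed molecules of the two sides. Set against B3LYP-D3(BJ)/def2-SVP, B3LYP/6-31G(d)//B3LYP-D3(BJ)/def2-SVP raises the barrier, counted from the separated molecules, by 7.0 kcal/mol; both barriers are in electronic energy in the gas phase.

One level remains, with another functional and another basis set: what does M06-2X/6-311+G(d,p) give? The calculation has a 3.2 kcal/mol barrier at M06-2X/6-311+G(d,p)//B3LYP-D3(BJ)/def2-SVP in the gas phase, in electronic energy, above the separated molecules. For the two ends of the step it has a -73.0 kcal/mol reaction energy at M06-2X/6-311+G(d,p)//B3LYP-D3(BJ)/def2-SVP in the gas phase, in electronic energy, between the separate, relaxed molecules of the two sides. Set against B3LYP-D3(BJ)/def2-SVP, M06-2X/6-311+G(d,p)//B3LYP-D3(BJ)/def2-SVP moves the barrier, counted from the separated molecules, by 0.8 kcal/mol: the two values count as about the same; both barriers are in electronic energy in the gas phase.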